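Start with what the drawing shows. The reactant `N#[C:8][CH:3](N)[CH:4](O)[C:2](N)=O` is a short carbon chain. C3 carries an amino group and the cyano group, whose carbon is C8. Its neighbour C4 carries a hydroxyl group and the primary amide group, whose carbonyl carbon is C2. So the two carbons in the middle each hold one heteroatom substituent and one carbon substituent, and the two carbon substituents sit on adjacent positions.

The products are `N/[CH:3]=[CH:4]/O` and `N#[C:8][C:2](N)=O`. Reading the labels across the arrow, the middle of the chain leaves as an alkene that keeps the amino and the hydroxyl group, and the two carbon substituents leave joined to each other. That takes three events at single bonds. C3-C8 breaks, which frees the cyano group from the chain. C4-C2 breaks, which frees the amide carbon. C2-C8 forms, which ties cyano carbon and amide carbon into one molecule. Alongside these, C4-C3 rises to a double bond. The four carbons C2, C8, C3 and C4 make up a ring of four atoms at the transition state.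

The drawing leaves several things open. Do the three single-bond events happen in one go, or one by one, and in which sequence? Where on the way does the top of the hill lie? How high is it?

Two conventions are needed to follow the path. On energies: unless something else is named, an energy here is an electronic energy at B3LYP-D3(BJ)/def2-SVP in the gas phase, and a barrier is counted from the minimum at the reactant end of the path. On bonds: by bond order is meant the Wiberg bond order in the IAO basis, by charge the IAO charge.

The thing to watch on the way up is the cyano carbon C8, and how it stands between its old partner C3 and its new partner C2. In the calculation, at 26% of the stretch of the path in which the bonds change the electronic energy at B3LYP-D3(BJ)/def2-SVP in the gas phase is 52.3 kcal/mol above the minimum at the reactant end of the path, with C2-C8 at 2.51 Å (bond order 0.06), C4-C2 at 1.54 Å (0.91), C3-C8 at 2.24 Å (0.29).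

As for the sequence of these two bonds, along the path C3-C8 changes before C2-C8. The amide carbon then has its own old link to the chain to give up, and here the computed path says that along the path C4-C2 lags behind C2-C8.

Where is the summit? According to the computed path, the transition state lies at 57% of the stretch of the path in which the bonds change. The height of that summit comes out as a barrier of 67.9 kcal/mol in electronic energy above the minimum at the reactant end of the path at B3LYP-D3(BJ)/def2-SVP in the gas phase. A second functional on the same geometries gives a barrier of 66.0 kcal/mol in electronic energy above the minimum at the reactant end of the path at ωB97M-V/def2-TZVP//B3LYP-D3(BJ)/def2-SVP in the gas phase.

What remains is the product end of the path. The bond to look at there is the link from the amide carbon C2 to C4, next to the new link between the two leaving carbons: at 99% of the stretch of the path in which the bonds change the electronic energy at B3LYP-D3(BJ)/def2-SVP in the gas phase is 41.3 kcal/mol above the minimum at the reactant end of the path, with C2-C8 at 1.47 Å (bond order 0.99), C4-C2 at 2.26 Å (0.17), C3-C8 at 2.76 Å (0.02).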